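The bonds to be made and broken carry their atom labels in the reaction as drawn: `C/[N+:9]([CH2-:1])=[CH:5]/[C:2](C)=O.COCC[C:6]#[CH:7]>>COCC[C:6]1=[CH:7][CH2:1][N:9](C)[C@H:5]1[C:2](C)=O`. The step drawn here, read from left to right, is a 1,3-dipolar cycloaddition of an azomethine ylide to an alkyne. Two bonds form, C5-C6 and C1-C7, and no atom leaves either molecule. C6-C7 goes from a triple bond in the alkyne to a double bond in the product. In the ylide, C1 is a methylene end with a formal negative charge, and N9 holds a formal positive charge and a methyl group. N9 is double-bonded to C5, a carbon with one hydrogen and an acetyl group attached through its carbonyl carbon C2. The alkyne is terminal: C7 bears the hydrogen, and C6 bears a two-carbon chain capped by a methoxy group. The new bonds join the acetyl-bearing C5 to the chain-bearing C6, and the methylene C1 to the hydrogen-bearing C7. In the product the formal charges are gone, and N9 is neutral, with single bonds to C1, C5 and its methyl group. C1, N9, C5, C6 and C7 make up a five-membered ring, and C5 is a stereocentre, drawn as one configuration. Every barrier is taken from the separated molecules; nothing was optimised in a solvent model: the gas-phase geometries are kept, and the energy in such a model is computed on them as they are; every barrier here is an electronic energy at B3LYP-D3(BJ)/def2-SVP. From the gas phase to a conductor-like polarizable continuum model of toluene this step's barrier goes from 2.1 kcal/mol to 4.1 kcal/mol; the shift with the change of medium is +2.0 kcal/mol. Looking at all 208 counted steps of this class, the shifts centre on a median of +1.5 kcal/mol, with eight of ten inside +1.0 kcal/mol to +1.8 kcal/mol; this step is one of the counted; it lies above that span. As for a further step of this class, add 1.5 kcal/mol to its barrier in the gas phase to estimate the one in the conductor-like model of toluene; that estimate has a margin of 0.5 kcal/mol, the span's greatest distance from the median; the margin speaks of the shift alone and leaves open whether the continuum model is right. Worked through for this step, 2.1 kcal/mol plus 1.5 kcal/mol equals 3.6 kcal/mol, beside 4.1 kcal/mol computed in the conductor-like model of toluene; the gap, 0.5 kcal/mol, lies inside the margin; without the 1.5 kcal/mol of the rule the gap is 2.0 kcal/mol; the margin goes by the span's longer side, so a step past the end that lies nearer the median may still be inside it.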